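`C[N:2]=[C:9]=[N:7]c1ccc(F)cc1.[O:6]=[CH:4][OH:10]`

One position changes in this series: the group on N7 of a carbodiimide whose other nitrogen, N2, carries a methyl group. The groups tried on N7 are 4-fluorophenyl, 4-nitrophenyl, 4-(trifluoromethyl)phenyl and 2-methoxyphenyl, and the partner each time is formic acid, `O=CO`. Take the 4-fluorophenyl case, drawn with its atoms numbered: `C[N:2]=[C:9]=[N:7]c1ccc(F)cc1.[O:6]=[CH:4][OH:10]>>C/[N:2]=[C:9](/[NH:7]c1ccc(F)cc1)[O:6][CH:4]=[O:10]`. Reading across the arrow, the acid's hydrogen H10 leaves O10 and lands on N7, while the acid's carbonyl oxygen O6 attaches to the central carbon C9. So two bonds form, N7-H10 and C9-O6, and one breaks, O10-H10. N7-C9 drops to a single bond, O6-C4 drops to a single bond, and C4-O10 rises to a double bond.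

The same atoms do the same jobs in the other three carbodiimides: `C[N:2]=[C:9]=[N:7]c1ccc([N+](=O)[O-])cc1`, `C[N:2]=[C:9]=[N:7]c1ccc(C(F)(F)F)cc1` and `C[N:2]=[C:9]=[N:7]c1ccccc1OC`. What differs sits on the ring attached to N7, and as drawn the members fall into two groups. In 4-fluorophenyl, 4-nitrophenyl and 4-(trifluoromethyl)phenyl, the group stands on the ring carbon opposite the one bonded to N7. In 2-methoxyphenyl, the methoxy group stands on the ring carbon next to the one bonded to N7.

Anyone planning to swap one of these rings for another has a few plain questions. How high is the barrier for each member? What does each reaction give back by the end of the path? And what does the transition state look like?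

Start with the climb. What follows is electronic energy at ωB97M-V/def2-TZVP on geometries from B3LYP-D3(BJ)/def2-SVP in the gas phase, with each barrier counted from the complex of the two partners, wherever nothing else is named. The calculation lines the members up in rising order of the barrier in electronic energy above the complex of the two partners at ωB97M-V/def2-TZVP//B3LYP-D3(BJ)/def2-SVP in the gas phase: the 4-fluorophenyl member, 17.2 kcal/mol, and the 4-(trifluoromethyl)phenyl member, 17.3 kcal/mol, and the 4-nitrophenyl member, 17.3 kcal/mol, and the 2-methoxyphenyl member, 17.9 kcal/mol, about the same. Those barriers span a range of 0.7 kcal/mol between the lowest and the highest value of the barrier in electronic energy above the complex of the two partners at ωB97M-V/def2-TZVP//B3LYP-D3(BJ)/def2-SVP in the gas phase in the series.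

Now the reaction energies, one at a time. The calculation gives a reaction energy of -4.8 kcal/mol in electronic energy between the minima at the two ends of the path at ωB97M-V/def2-TZVP//B3LYP-D3(BJ)/def2-SVP in the gas phase for the 4-fluorophenyl member. Beside it stands a reaction energy of -6.1 kcal/mol in electronic energy between the minima at the two ends of the path at ωB97M-V/def2-TZVP//B3LYP-D3(BJ)/def2-SVP in the gas phase for the 4-nitrophenyl member. The next figure is a reaction energy of -5.5 kcal/mol in electronic energy between the minima at the two ends of the path at ωB97M-V/def2-TZVP//B3LYP-D3(BJ)/def2-SVP in the gas phase for the 4-(trifluoromethyl)phenyl member. Then comes a reaction energy of -5.8 kcal/mol in electronic energy between the minima at the two ends of the path at ωB97M-V/def2-TZVP//B3LYP-D3(BJ)/def2-SVP in the gas phase for the 2-methoxyphenyl member.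

From the ends of the path, go to its top. What are the three reacting distances at the saddle point? The optimised structures have lengths of 1.18 Å for N7-H10 and 2.09 Å for C9-O6 and 1.32 Å for O10-H10 at the transition state of the 4-fluorophenyl member, and lengths of 1.22 Å for N7-H10 and 2.04 Å for C9-O6 and 1.27 Å for O10-H10 at the transition state of the 4-nitrophenyl member. Alongside these stand lengths of 1.20 Å for N7-H10 and 2.07 Å for C9-O6 and 1.29 Å for O10-H10 at the transition state of the 4-(trifluoromethyl)phenyl member, and lengths of 1.21 Å for N7-H10 and 2.08 Å for C9-O6 and 1.30 Å for O10-H10 at the transition state of the 2-methoxyphenyl member.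

Distances still leave open how the bonds compare with each other. Bond orders are Wiberg bond orders in the IAO basis and charges are IAO charges, at B3LYP-D3(BJ)/def2-SVP. The transition state is central in all four members. Within one member, which of the changing bonds has come furthest? Take the 4-nitrophenyl ring. At the transition state of the 4-nitrophenyl member, N7-H10 is further along than C9-O6, and at the transition state of the 4-nitrophenyl member, O10-H10 and N7-H10 are about equally far along. And the member with its group next to the carbon bonded to N7? At the transition state of the 2-methoxyphenyl member, C9-O6 is less advanced than N7-H10, and at the transition state of the 2-methoxyphenyl member, N7-H10 and O10-H10 are about equally far along.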